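The step `n1cccc(c1-c1cnc2nc(nn2c1)-c1c(ccc(N(C[CH:2]=[CH2:7])C(=O)c2c(nc(o2)CO)C)[c:3]1)F)C>>[CH:2]1CN(c2[c:3]([CH2:7]1)c(-c1nn3cc(-c4c(cccn4)C)cnc3n1)c(cc2)F)C(c1oc(CO)nc1C)=O` has one bond to form, C7-C3, and none drawn as breaking. The C7-C2 double bond of the allyl group becomes a single bond. As drawn, the step is an attack of an aryl radical on an allyl group that makes a six-membered ring. C3 is the aryl ring carbon that carries the unpaired electron. One of its ring neighbours bears the amide nitrogen, and the other bears the fused heteroaromatic group, with the fluorine on the next ring carbon beyond that group. The allyl group is joined to the amide nitrogen through a methylene carbon bonded to C2, and C7 is the terminal methylene. The amide carbonyl carries an oxazole ring with methyl and hydroxymethyl groups. In the product, C7 is a methylene between C3 and C2, and C2 carries the unpaired electron. The new ring runs through C3, C7, C2, the methylene carbon, the nitrogen and the neighbouring aryl carbon.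

How close do C7 and C3 stand at the saddle point, and how far has C7-C2 stretched there? The alkene has C7-C2 measuring 1.32 Å at the reactant end. Next comes a C7-C3 distance of 2.39 Å at the saddle point, alongside a C7-C2 distance of 1.34 Å at the saddle point. The new ring carries C7-C3 measuring 1.51 Å at the end of the path and a C7-C2 distance of 1.49 Å in the path's last minimum.

What barrier separates the two sides, and what is the energy of the product side? Behind both energies and geometries stands the neural network potential OrbMol v2. Here, gas-phase free energy (low modes after Grimme, 1 atm and 298 K) is meant, counted from the minimum on the reactant side. The ring closure has a barrier of 3.4 kcal/mol. The step comes out with a reaction energy of -39.2 kcal/mol between the minima at either end. The path was traced from a single initial conformer. The potential was trained to match ωB97M-V in def2-TZVPD.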